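Let us begin at the reactant end of the path, where each partner has all of its drawn bonds and none of the new ones. Here is the reaction as drawn: `N#CC[N:5]=[N+:1]=[N-:4].C[C:2](C)=[CH:9]C1CCC1>>C[C:2]1(C)[N:4]=[N:1][N:5](CC#N)[C@H:9]1C1CCC1`. As drawn, from left to right, this step is a 1,3-dipolar cycloaddition of an azide to an alkene.

Take the left-hand partner. What do you see? A chain of three nitrogens, N5, N1 and N4, with a plus charge on the central N1 and a minus charge on the terminal N4. N5 carries a methylene group, and that methylene carries the cyano group. Now the right-hand partner. Which atoms hold the double bond? C2 and C9. C2 carries two methyl groups, while C9 carries one hydrogen and a ring of four carbons.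

Now read the right-hand side of the arrow. N4 is bonded to C2 and N5 is bonded to C9, so a ring of five atoms closes: C2, N4, N1, N5 and C9. What does the ring keep of the azide? All three nitrogens, with N1 between N4 and N5. Two bonds form, N5-C9 and N4-C2. C9-C2 drops to a single bond, and N5-N1 drops to a single bond as well. The methylene with its cyano group stays on N5, the two methyl groups stay on C2, and the ring of four carbons stays on C9.

You need two conventions to follow the path. The setting, unless another is named: electronic energy, B3LYP-D3(BJ)/def2-SVP, the gas phase, with a barrier measured from the complex of the two partners. Also, the bond orders are of Wiberg's kind, in the IAO basis and the charges are IAO charges.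

In the calculation, watch the pairs N5 and C9, and N4 and C2: 4% into the stretch of the path in which the bonds change, the electronic energy at B3LYP-D3(BJ)/def2-SVP in the gas phase stands at 11.0 kcal/mol above the complex of the two partners; N5-C9 is 2.55 Å long (bond order 0.06), N4-C2 is 2.55 Å long (0.06).

Where does the transition state lie? The transition state is reached at 39% of the stretch of the path in which the bonds change. And how high does it stand? The climb comes out as a 17.7 kcal/mol barrier above the complex of the two partners, in electronic energy at B3LYP-D3(BJ)/def2-SVP in the gas phase. Right beside it the calculation places a 22.5 kcal/mol barrier above the complex of the two partners, in electronic energy at ωB97M-V/def2-TZVP//B3LYP-D3(BJ)/def2-SVP in the gas phase. How far have the bond changes come at that saddle point? Judged by how far the bond changes have come at the transition state, 32% on average (under 40% early, over 60% late), the transition state is early; the per cent of the stretch says where it lies on the way, which is another measure. The path has a single stage.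

Now turn to N5-C9 and N4-C2 on the computed path again: 97% into the stretch of the path in which the bonds change, the electronic energy at B3LYP-D3(BJ)/def2-SVP in the gas phase stands at 13.0 kcal/mol below the complex of the two partners; N5-C9 is 1.65 Å long (bond order 0.86), N4-C2 is 1.54 Å long (0.92). The path goes on beyond the point at 97% of that stretch: the energy there is still 11.6 kcal/mol above the minimum at the product end of the path. The calculation gives a reaction energy of -24.6 kcal/mol between the minima at the two ends of the path, in electronic energy at B3LYP-D3(BJ)/def2-SVP in the gas phase.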